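I have this step, `Clc1ccccc1[CH2:2]/[CH:5]=[CH:4]\[CH:7]=[CH2:8]>>Clc1ccccc1/[CH:2]=[CH:5]\[CH:4]=[CH:7]/[CH3:8]`: how far along its path does the saddle point lie, and where does that put the step among its like?

Start with the bonds to be made and broken: H2-C8 forms and H2-C2 breaks. As drawn, from left to right, this step is a [1,5]-sigmatropic hydrogen shift.

Now let us walk along the reactant, atom by atom. Its skeleton is a benzene ring with two neighbouring substituents: a chlorine on one ring carbon and a five-carbon chain on the next. The chain begins at C2, a methylene carbon joined directly to the ring. C2 bears H2 and a second hydrogen, and it is the atom that gives up H2. From C2 the chain runs on through C5, C4 and C7 to C8, a terminal methylene carbon, and that is the atom that receives H2. The reactant therefore holds a diene, with its two double bonds between C5 and C4 and between C7 and C8. As drawn, C2 and C7 stand cis across the first of these. C5, C4 and C7 each carry one hydrogen and no other group.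

The hydrogen is not the whole change, because the double bonds shift along the chain as well. C2-C5 rises to a double bond, and C4-C7 rises to a double bond. C5-C4 drops to a single bond, and C7-C8 drops to a single bond.

Read the product the same way. C2 now carries the chlorophenyl ring and one hydrogen, and it is doubly bonded to C5. C8 has become a methyl end, bearing the former H2 and its two original hydrogens. The chain is still a diene, now with its double bonds between C2 and C5 and between C4 and C7, so it is conjugated with the ring. As drawn, the ring and C4 stand cis across the first double bond, and C5 and C8 stand cis across the second. The chlorine stays on its ring carbon throughout, next to the carbon that bears C2, and the benzene ring is the same on both sides of the arrow.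

Counted from the minimum at the reactant end of the path, the energies are electronic, at B3LYP-D3(BJ)/def2-SVP in the gas phase; how far a bond has come is measured by the share made of its change in Wiberg bond order from end to end of the path. The step has a barrier of 30.9 kcal/mol and a reaction energy of -4.8 kcal/mol. The saddle point in numbers: H2-C8 1.44 Å (bond order 0.46) and H2-C2 1.45 Å (bond order 0.45). There the two forming and breaking bonds have come 50% of their way on the mean; in its class, 508 steps computed alike, the median is 49% and eight of ten lie between 47% and 51%: this step lies at the upper edge of that span, within a point of its end. These steps split at their median reaction energy, -3.4 kcal/mol: the half with the lower reaction energies has its saddle points at a median of 49%, the other half at 50%: within a point of each other: in this class the two halves do not part; this step is of the half with the lower reaction energies. Beside two other classes computed alike, from the most downhill on, each with its median reaction energy and the median of how far the bonds have come at its saddle points: a 1,3-dipolar cycloaddition of an azomethine ylide to an alkyne, 123 steps: -67.2 kcal/mol, 21%; a [2+2] cycloaddition of two ketenes to a cyclobutane-1,3-dione, 68 steps: -27.8 kcal/mol, 39%; this step's class, 508 steps: -3.4 kcal/mol, 49%. Eight of ten or more of the steps of this step's class keep within 2 points of its median; allow for as much on a next step of the class.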